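What can be said about this barrier before anything is computed for this molecule? The drawings come first, and they have to be read slowly. The reactant is `C[C@H]1[C@@H](C#N)N1C`, with labels `C[C@H:5]1[C@@H](C#N)[N:6]1[CH3:4]`. It is a three-membered ring of two carbons and one nitrogen. One ring carbon carries a cyano group. The other ring carbon, C5, carries a methyl group and the hydrogen H5. The ring nitrogen N6 carries a methyl group whose carbon is C4, and H4 is one of its hydrogens.

What has to happen to reach the products? They are `[CH2-:4][N+:6]1=[C:5](C)[C@H]1C#N` and `[H][H]`. C4-H4 breaks and C5-H5 breaks, and the two freed hydrogens join as H5-H4 forms, while the ring bond C5-N6 becomes a double bond. In the drawing of the ring product, C4 bears a negative formal charge and N6 a positive one, and the ring is kept.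

Is there a set of related reactions to lean on, and what exactly ties them to one another?

What makes these reactions one class: H5-H4 forms, C4-H4 and C5-H5 break, and N6-C4 changes its computed bond order (though here it is drawn single in both reactant and product); one reactant molecule; the data set of Grambow, Pattanaik and Green, computed anew at B3LYP-D3(BJ)/def2-SVP. Nothing else is shared by rule. The numbers of the class are counted over 35 of the reactions of this class from the data set of Grambow, Pattanaik and Green that we have computed anew, each with a path of our own that joins its two ends.

Before such a set is trusted, a sceptic asks how close its estimates come for its own members. Energies now enter, and their convention has to be fixed: barriers are counted from the minimum at the reactant end of the path; unless something else is named they are given in electronic energy, in the gas phase, at ωB97M-V/def2-TZVP//B3LYP-D3(BJ)/def2-SVP. The test over the members yields a mean absolute error of 5.1 kcal/mol for the card's own estimate of the barrier in electronic energy (the median of the other members), each member left out in turn. How often does it land close? In that same test, for 49% of the members the left-out estimate lies within two kcal/mol of the calculated barrier.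

Where does the anchor itself lie? The members give a median barrier of the class of 89.1 kcal/mol in electronic energy above the minimum at the reactant end of the path. What do they cost from end to end? Their energies give a median reaction energy of the class of 76.6 kcal/mol in electronic energy.

What does this say for the molecule at hand? Set against the later calculation, the class card's estimate of 89.0 kcal/mol for the barrier in electronic energy above the minimum at the reactant end of the path at ωB97M-V/def2-TZVP//B3LYP-D3(BJ)/def2-SVP in the gas phase, made without this reaction, came out 2.3 kcal/mol too low.

What did that calculation find for the molecule itself? The path over the saddle point has a barrier of 91.3 kcal/mol in electronic energy above the minimum at the reactant end of the path at ωB97M-V/def2-TZVP//B3LYP-D3(BJ)/def2-SVP in the gas phase. From one end of the path to the other, the computed result is a reaction energy of 79.7 kcal/mol in electronic energy between the minima at the two ends of the path at ωB97M-V/def2-TZVP//B3LYP-D3(BJ)/def2-SVP in the gas phase.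

Where on the path does the saddle point stand, and which of the three bonds has moved furthest? A word on the yardstick is needed: bond orders are Wiberg bond orders in the IAO basis, at B3LYP-D3(BJ)/def2-SVP. By that yardstick, the saddle point is late, and H5-H4, C4-H4 and C5-H5 are about equally far along at the transition state.

The lengths remain. How stretched are the breaking bonds in the class? Its transition states show a median C5-H5 length of 1.72 Å at the transition states of the class, with a 10th-percentile C5-H5 length of 1.67 Å and a 90th-percentile C4-H4 length of 2.01 Å. How do the card's lengths stand against this molecule's own saddle point? For the new bond, the class card's estimate of 0.90 Å for H5-H4 at the transition state, made without this reaction, came out 0.01 Å too long. For the bond at the carbon on nitrogen, the class card's estimate of 1.88 Å for C4-H4 at the transition state, made without this reaction, came out 0.06 Å too short. For the bond at the ring carbon, the class card's estimate of 1.72 Å for C5-H5 at the transition state, made without this reaction, came out 0.04 Å too short. The optimised saddle point itself has lengths of 0.89 Å for H5-H4 and 1.94 Å for C4-H4 and 1.76 Å for C5-H5 at the transition state.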